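What sits on and next to the reacting atoms of `C[BH-:7](C)[O+:2]=[CH:4]Cc1ccco1>>C[B:7](C)[O:2][CH2:4]Cc1ccco1`? Two methyl groups and H7 sit on B7. A methylene group links C4 to a furan ring, at the ring carbon next to the ring oxygen. The ring has five atoms, four carbons and one oxygen.

The step drawn here, read from left to right, is a hydride shift from boron to carbon in the Lewis adduct of a borane and a carbonyl compound.

What is each molecule? The left-hand molecule is a single species with two formal charges: minus on B7, plus on O2. O2 is doubly bonded to C4, and C4 bears one hydrogen. The right-hand molecule carries no formal charge: it is the borinic ester of the alcohol with a two-carbon chain on the furan ring.

Which bonds are new on the product side, and which are gone? H7-C4 forms, a new bond from the hydrogen to the carbon of the drawn double bond. B7-H7 breaks. C4-O2 drops to a single bond.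

What stands at the reacting atoms on the product side? B7 has four bonded neighbours on the left and three on the right. C4 has three on the left and four on the right. H7 is its second hydrogen, and C4 is a methylene group in the chain.

The class is one in which one molecule becomes another; a single level serves throughout, B3LYP-D3(BJ)/def2-SVP in the gas phase, for geometries and harmonic frequencies too; for both reaction energies the reactant side's energy is taken off the product side's: a difference between the reactant and the product, each at its lowest located minimum; 298.15 K, every species an ideal gas at 1 atm.

In electronic energy the reaction energy is -49.3 kcal/mol, in free energy -45.1 kcal/mol: this step's correction comes to +4.2 kcal/mol.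

+1.9 kcal/mol is the entropy term by itself: with the count of molecules unchanged, translation carries over and rotation nearly so; the remaining +2.3 kcal/mol of the correction comes from zero-point energy and thermal enthalpy.

For the 14,077 computed steps of whatever class in which one molecule becomes another, the largest with 26 non-hydrogen atoms, the median correction is 0.0 kcal/mol, four in five from -1.7 kcal/mol to +2.8 kcal/mol; for a step whose class is not counted, that gives: the electronic reaction energy as it stands, margin 2.8 kcal/mol.

Counting this class alone, 253 steps give a median correction of +2.8 kcal/mol, four in five between +1.7 kcal/mol and +3.7 kcal/mol; this step's own correction lies over that range.

Knowing the class sharpens the estimate: add 2.8 kcal/mol to the electronic reaction energy of a further step to reach the one in free energy, margin 1.1 kcal/mol, that range's farthest reach from its median; both margins are on the correction between the two kinds of energy, neither on the level's own error.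

On this step the coarser rule adds nothing: -49.3 kcal/mol against -45.1 kcal/mol computed, 4.2 kcal/mol apart, outside the coarser rule's margin of 2.8 kcal/mol.

The class's rule on this step: -49.3 kcal/mol plus 2.8 kcal/mol gives -46.5 kcal/mol, 1.4 kcal/mol from the computed -45.1 kcal/mol, outside the class's margin of 1.1 kcal/mol; here the class's rule comes nearer.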